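`Br/[CH:6]=[CH:8]/[CH:9]=[CH2:3].C1CC1[CH:5]=[O:7]>>Br[C@@H:6]1[CH:8]=[CH:9][CH2:3][O:7][C@@H:5]1C1CC1`

`[CH2:6]=[CH:8][CH:9]=[CH2:3].C1CC1[CH:5]=[O:7]>>C1CC1[C@@H:5]1[CH2:6][CH:8]=[CH:9][CH2:3][O:7]1`

Each of the two reactions drawn here, read from left to right, is a hetero-Diels-Alder reaction of a diene with a heterodienophile.

The single change between the two structures stands on C6: the bromo member carries a bromine atom there, and the hydrogen member a hydrogen atom. C6 is a reacting atom, one end of the diene, and it takes a new bond in both reactions. The diene of the bromo member is a bromobutadiene, a chain of four carbons, C6, C8, C9 and C3, with double bonds at C6-C8 and C9-C3. The diene of the hydrogen member is plain butadiene, with the same chain and labels. The partner in both is cyclopropanecarbaldehyde: C5 is the aldehyde carbon, double-bonded to O7, and it bears the cyclopropyl ring. Two bonds form: C6-C5 joins one end of the diene to the aldehyde carbon, and C3-O7 joins the other end to the oxygen. No bond breaks outright. C6-C8, C9-C3 and C5-O7 each drop to a single bond, and C8-C9 rises to a double bond. Each product is a dihydropyran, a ring of six atoms made of C5, C6, C8, C9, C3 and O7, with the cyclopropyl ring on C5. In the bromo member's product the bromine stands on C6, the ring carbon next to C5; in the hydrogen member's product C6 is a plain methylene.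

Which barrier is the lower is said only for gaps over 1.0 kcal/mol; one set of geometries, from the gas phase, serves both media; the kind of energy and the level stay the same throughout: electronic energy, at B3LYP-D3(BJ)/def2-SVP; both members' barriers are counted from the separated molecules.

For the bromo member the barrier in the gas phase is 21.9 kcal/mol, for the hydrogen member it is 24.4 kcal/mol; the bromo member's is the lower by 2.5 kcal/mol.

The bromo member's barrier stands at 22.9 kcal/mol and the hydrogen member's at 25.0 kcal/mol in a conductor-like polarizable continuum model of toluene; between the two lies a gap of 2.1 kcal/mol, the bromo member being the lower.

Set against the gas phase, the conductor-like model of toluene moves the bromo member's barrier by +1.0 kcal/mol and the hydrogen member's by +0.6 kcal/mol; with its sign, as the hydrogen member's barrier less the bromo member's, the gap reads +2.5 kcal/mol and then +2.1 kcal/mol: a move of 0.4 kcal/mol.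

Across 507 counted pairs of 515 reactions in this class, a single barrier moves by a median of 0.5 kcal/mol, the gap of a pair by a median of 0.3 kcal/mol, signs left aside; eight of ten gaps keep within 0.7 kcal/mol; where the gap is called in the gas phase, in 355 pairs, the order holds in the conductor-like model of toluene in 337, turns in none and is too close to call in 18; the count holds this pair too.

Turning to a further pair of the class, take the gap in the gas phase as the estimate of the gap in the conductor-like model of toluene, usually to within 0.7 kcal/mol; a single barrier moves further, though by less than twice as much: 0.5 kcal/mol in the median against 0.3 kcal/mol; the 0.7 kcal/mol comes from the spread of the gaps' moves and holds nothing of the error of the continuum model.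

For this pair the gap's move is 0.4 kcal/mol: within the 0.7 kcal/mol of eight in ten; the pair's order holds: the bromo member has the lower barrier in the gas phase and in the conductor-like model of toluene.

How often such an estimate holds was counted on some computed cases of the class; for further cases it may hold less often.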